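What sits at the reacting atoms in `CC(C)(C)[C:7]#[N+:2][S-:9].[CH:4]#[CH:5]>>CC(C)(C)[c:7]1[n:2][s:9][cH:5][cH:4]1`? A tert-butyl group stands on C7, and C7 is triply bonded to N2, which carries S9. N2 bears the formal positive charge and S9 the formal negative one. C4 and C5 each carry one hydrogen.

The step drawn here, read from left to right, is a 1,3-dipolar cycloaddition of a nitrile sulfide to an alkyne.

What is each molecule? On the left stand the nitrile sulfide `CC(C)(C)[C:7]#[N+:2][S-:9]`, with its tert-butyl group, and acetylene, `[CH:4]#[CH:5]`. On the right stands a single molecule, the isothiazole `CC(C)(C)[c:7]1[cH:4][cH:5][s:9][n:2]1`: a five-membered ring of C7, N2, S9, C5 and C4, with the tert-butyl group on C7 and neither formal charge.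

Which bonds are new? Two bonds form, C7-C4 and S9-C5.

Which bonds are gone? None is gone outright: C7-N2 and C4-C5, each triple on the left, are ring bonds on the right.

The energies are electronic, in the gas phase; a reaction energy is the difference between the separate, relaxed molecules of the two sides; the geometries come from B3LYP-D3(BJ)/def2-SVP and stay the same at both levels.

For this step the calculation gives a reaction energy of -82.6 kcal/mol at B3LYP-D3(BJ)/def2-SVP and of -79.3 kcal/mol at B3LYP-D3(BJ)/def2-TZVP; the shift is +3.3 kcal/mol.

Over 396 counted steps of this class, the median shift is +3.0 kcal/mol, with eight of ten between +1.8 kcal/mol and +4.3 kcal/mol; among those counted, this step lies inside that span.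

With a further step of this class in hand, add 3.0 kcal/mol to its reaction energy at B3LYP-D3(BJ)/def2-SVP to estimate the one at B3LYP-D3(BJ)/def2-TZVP, usually to within 1.3 kcal/mol, that span's farthest reach from its median; the margin is on the shift between the two levels alone, not on how accurate either level is.

This step by the rule: -82.6 kcal/mol plus 3.0 kcal/mol comes to -79.6 kcal/mol; at B3LYP-D3(BJ)/def2-TZVP the calculation gives -79.3 kcal/mol; the difference, 0.3 kcal/mol, is inside the margin.

How often such an estimate holds was counted on some computed cases of the class; for further cases it may hold less often.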